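The bonds that have to be made and broken are named by the atom labels of `CO[C:10]1=[C:11](C)[CH2:3][CH:9]=[CH:5][CH2:7]1>>CO[c:10]1[c:11](C)[cH:3][cH:9][cH:5][cH:7]1.[H][H]`. The step drawn here, read from left to right, is a loss of dihydrogen from a cyclohexa-1,4-diene to an arene. On the left stands one molecule, `CO[C:10]1=[C:11](C)[CH2:3][CH:9]=[CH:5][CH2:7]1`, a six-membered carbon ring with two ring double bonds, a methoxy group and a methyl group. On the right stand two molecules: the arene `CO[c:10]1[cH:7][cH:5][cH:9][cH:3][c:11]1C`, a benzene ring substituted with a methoxy and a methyl group, and dihydrogen, `[H][H]`. One bond is new on the product side: H3-H7, joining two hydrogens that start on separate ring carbons. Two bonds are gone: H3-C3 and C7-H7. C3 and C7 are the two methylene carbons of the diene, opposite each other in the ring. The methoxy group stands on C10, next to C7, and the methyl group on C11, next to C3. C11-C10 and C5-C9, drawn double in the diene, are ring bonds of the arene, and C3-C11, C3-C9, C10-C7 and C7-C5, drawn single, gain double-bond character.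

A single level serves throughout, B3LYP-D3(BJ)/def2-SVP in the gas phase, for geometries and harmonic frequencies too; the class is one in which one molecule becomes two; both reaction energies are differences between the separate, relaxed molecules of the two sides, product side less reactant side; each species counts as an ideal gas at 1 atm, 298.15 K. In electronic energy the reaction energy is -3.7 kcal/mol, in free energy -17.1 kcal/mol: this step's correction comes to -13.4 kcal/mol. The entropy term alone comes to -7.8 kcal/mol: two molecules move and turn freely where one did, and what was vibration is now free motion; beside the entropy term stands -5.6 kcal/mol of zero-point energy and thermal enthalpy. Over all 8,144 computed steps in which one molecule becomes two, whatever their class, none larger than 24 non-hydrogen atoms, the middle one of the corrections is -15.1 kcal/mol; four in five stay between -17.1 kcal/mol and -13.3 kcal/mol; where no class is known, take 15.1 kcal/mol off the electronic reaction energy and keep a margin of 2.0 kcal/mol. That margin comes from the steps counted, most of which lose a small molecule, and does not hold for every class: many steps that split a molecule take off about 18 kcal/mol. In this one class 117 steps are counted: median correction -13.8 kcal/mol, four fifths of them between -15.3 kcal/mol and -13.3 kcal/mol; this step's own correction lies inside that range. On a further step of the class the estimate of the reaction energy in free energy is its electronic reaction energy less 13.8 kcal/mol, give or take 1.5 kcal/mol, as far as that range reaches from the median; such a margin covers the correction alone and says nothing of how accurate either reaction energy is. On this step the coarser rule gives -18.8 kcal/mol against -17.1 kcal/mol computed: 1.7 kcal/mol apart, inside the coarser rule's margin of 2.0 kcal/mol. By the class's rule the estimate is -3.7 kcal/mol less 13.8 kcal/mol, or -17.5 kcal/mol: a gap of 0.4 kcal/mol to the computed -17.1 kcal/mol, inside that rule's margin of 1.5 kcal/mol; on this step the class's rule is the closer of the two.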